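Begin at the reactant end of the path, before any bond has started to change, and look at the step as drawn: `CC(=O)N(C)[C:3]1=[CH:7][C:1](=[O:8])[C:10](=[O:2])[O:4]1>>CC(=O)N(C)[C:3]([CH:7]=[C:1]=[O:8])=[O:4].[C-:10]#[O+:2]`. As drawn, from left to right, this step is a loss of carbon monoxide from a furan-2,3-dione to an alpha-oxoketene.

What do you have on the left? One molecule, `CC(=O)N(C)[C:3]1=[CH:7][C:1](=[O:8])[C:10](=[O:2])[O:4]1`, built on a five-membered ring of four carbons and one oxygen. Walk round that ring with me. Start at C3, which is double-bonded to C7. C7 bears one hydrogen. From C7 you step to C1, which holds the carbonyl oxygen O8. From C1 you step to C10, which holds another carbonyl oxygen, O2. From C10 you step to the ring oxygen O4, and O4 closes the ring back at C3. So C1 and C10 are two carbonyl carbons bonded directly to each other, and C10 sits between C1 and O4.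

What else stands on the reacting atoms? C3 has O4 and C7 as its ring neighbours, and it also carries a nitrogen. That nitrogen bears a methyl group and an acetyl group. C7 has its hydrogen, C1 and C10 have their carbonyl oxygens, and O4 carries nothing beyond its two ring neighbours.

And on the right? Two molecules, `CC(=O)N(C)[C:3](=[O:4])[CH:7]=[C:1]=[O:8]` and `[C-:10]#[O+:2]`. In the open chain, C3 is a carbonyl carbon with O4 as its oxygen, still attached to the same nitrogen with its methyl and acetyl groups. C7 still bears its hydrogen and links C3 to C1. C1 now has double bonds to both C7 and O8. C10 and O2 have left as carbon monoxide.

Which bonds change? Two bonds break: O4-C10 breaks, and C10-C1 breaks. C10 then keeps O2 alone, and C10-O2 rises to a triple bond. Along the chain, O4-C3 rises to a double bond, C7-C3 drops to a single bond, and C1-C7 rises to a double bond. C1-O8 stands as a double bond on both sides of the arrow. Does any pair of atoms that was apart become bonded? As drawn, none does: one reactant simply comes apart into two products.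

How far a bond has come means the share that it has made of its change in Wiberg bond order between the path's two ends; energies are electronic, at B3LYP-D3(BJ)/def2-SVP, in the gas phase, counted from the minimum at the reactant end of the path. 23.6 kcal/mol is the barrier, +13.3 kcal/mol the reaction energy. The saddle point in numbers: O4-C10 2.08 Å (bond order 0.24) and C10-C1 2.06 Å (bond order 0.37). At the saddle point the two breaking bonds have come 67% of their way on the mean; its class, 158 steps computed alike, has a median of 69%, with eight of ten from 65% to 74%: this step lies inside that span. These steps split at their median reaction energy, +18.8 kcal/mol: the less uphill half has its saddle points at a median of 67%, the other half at 72%: in this class the bonds have come less far at the saddle points of the less uphill steps; this step is of the less uphill half. Three classes, computed alike and ordered by their median reaction energies, each with that median and, behind it, the median of how far the bonds have come at its saddle points: an intramolecular Diels-Alder reaction, 166 steps: -36.3 kcal/mol, 35%; a cycloreversion of a primary ozonide to a carbonyl oxide and a carbonyl compound, 32 steps: -10.1 kcal/mol, 54%; this step's class, 158 steps: +18.8 kcal/mol, 69%. In 78 of every 100 steps of this step's class the bond that stands in O4-C10's place is further along at the saddle point than the one in C10-C1's, in 0 the other way round; in 22 the two are level or no call can be made; in this step O4-C10 is the further along.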